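`C[C:7]1=[CH:2][C@H:9]2[C:5](=O)[O:10][C@@H:1]1[C:11](c1ccco1)=[CH:3]2`

No new bond has to be made here; C9-C5 and C1-O10 have to break. The step as drawn is `C[C:7]1=[CH:2][C@H:9]2[C:5](=O)[O:10][C@@H:1]1[C:11](c1ccco1)=[CH:3]2>>C[c:7]1[cH:2][cH:9][cH:3][c:11](-c2ccco2)[cH:1]1.O=[C:5]=[O:10]`. The starting material is built on a six-membered carbon ring. Going round it, the atoms are C1, C7, C2, C9, C3 and C11. C7 carries the methyl group, C11 carries the furan ring, and C2-C7 and C3-C11 are the two double bonds as drawn. C9 and C1 are the bridgeheads, each with one hydrogen. A two-atom bridge spans them: the carbonyl carbon C5 sits on C9, the ring oxygen O10 sits on C1, and C5 is bonded to O10, so the bridge is a cyclic ester. On the right-hand side that bridge has left as carbon dioxide, where O10-C5 is a double bond. The six ring carbons remain as a benzene ring, with the methyl group on C7, the furan ring on C11, and C1 between those two carbons. The methyl group and the furan ring keep their places.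

As drawn, from left to right, this step is a retro-Diels-Alder loss of carbon dioxide from the bicyclic adduct of a 2-pyrone and an alkyne.

The bonds to watch are C9-C5 and C1-O10. Barriers are counted from the minimum at the reactant end of the path; unless something else is named they are given in electronic energy, in the gas phase, at B3LYP-D3(BJ)/def2-SVP. Bond orders are Wiberg bond orders in the IAO basis.

What do C9-C5 and C1-O10 look like on the climb? At 27% of the stretch of the path in which the bonds change the electronic energy at B3LYP-D3(BJ)/def2-SVP in the gas phase is 15.2 kcal/mol above the minimum at the reactant end of the path, with C9-C5 at 1.69 Å (bond order 0.74), C1-O10 at 1.85 Å (0.58).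

Where does the transition state lie? The transition state comes at 36% of the stretch of the path in which the bonds change. How high is it? The climb comes out as a barrier in electronic energy above the minimum at the reactant end of the path at B3LYP-D3(BJ)/def2-SVP in the gas phase that comes to 16.4 kcal/mol, with a barrier in electronic energy above the minimum at the reactant end of the path at ωB97M-V/def2-TZVP//B3LYP-D3(BJ)/def2-SVP in the gas phase that comes to 20.8 kcal/mol beside it. How far have the bond changes come at that point? Judged by how far the bond changes have come, the transition state is early. The path has a single stage.

And how do C9-C5 and C1-O10 stand further along the path? At 100% of the stretch of the path in which the bonds change the electronic energy at B3LYP-D3(BJ)/def2-SVP in the gas phase is 23.9 kcal/mol below the minimum at the reactant end of the path, with C9-C5 at 2.39 Å (bond order 0.07), C1-O10 at 2.38 Å (0.02). At 100% of that stretch the path is not yet at its end: the energy there lies 26.0 kcal/mol above the minimum at the product end of the path. For the whole step, the calculation gives a -49.9 kcal/mol reaction energy in electronic energy between the minima at the two ends of the path at B3LYP-D3(BJ)/def2-SVP in the gas phase.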